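In `N/[CH:8]=[CH:1]\C[C:4](=O)[OH:5]>>N[CH:8]([OH:5])[CH:1]1C[C:4]1=O` the bonds to be made are C4-C1 and C8-O5, and the bond to be broken is C4-O5. In this step a carbon-carbon bond forms, a carbon-oxygen bond forms, a carbon-oxygen bond breaks and a carbon-carbon double bond becomes a single bond; the steps of its class, steps that start from one molecule, taken from a public data set and computed anew, all share this pattern of bonds between the same elements. Of a structure only the changing bonds, and which of them have an atom in common, decide on membership; 10 non-hydrogen atoms is the largest member's size.

What is the reactant? It is one open chain of four carbons. C8 carries an amino group and one hydrogen, and a double bond joins it to C1. C1 carries one hydrogen and a methylene carbon, and that methylene carbon and the amino group stand cis across the double bond. The methylene carbon is bonded to C4, the carbon of a carboxylic acid group, which holds a carbonyl oxygen and the hydroxyl oxygen O5.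

Where does O5 end up? It stands on C4 in the reactant and on C8 in the product, and C8-C1 drops to a single bond.

Which atoms take part at the saddle point? C1, C4, O5 and C8 are the reacting atoms there, and they form a ring of four atoms.

What is new in the product? A three-membered carbon ring closes through C1, the methylene carbon and C4: a cyclopropanone with C4 as its carbonyl carbon. C1 bears C8 as a side group, and C8 bears the amino group, the hydroxyl group of O5 and one hydrogen.

On geometries from B3LYP-D3(BJ)/def2-SVP throughout: electronic energies in the gas phase, with barriers from the minimum at the reactant end of the path. Between M06-2X/def2-TZVP and ωB97M-V/def2-TZVP this step's barrier moves by -1.9 kcal/mol: from 83.9 kcal/mol to 82.0 kcal/mol. Of its class 125 steps are computed alike: for them that move has a median of -2.7 kcal/mol, and eight of ten lie between -3.8 kcal/mol and -1.8 kcal/mol: this step lies inside that span. An estimate for a next step of the class computed alike: its barrier at M06-2X/def2-TZVP and the class's median on top, 1.1 kcal/mol either way, for the barrier at ωB97M-V/def2-TZVP; eight of ten or more of the counted steps bear that out. With nothing added this step's barriers at M06-2X/def2-TZVP and at ωB97M-V/def2-TZVP lie 1.9 kcal/mol apart; adding the median gives 81.2 kcal/mol and leaves 0.8 kcal/mol: within the allowance. The 125 steps counted include this step.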